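`O=[C:7]1[O:1][CH2:9][CH:3]=[CH:4][C@H:6]1C(F)F>>O=[C:7]=[O:1].FC(F)/[CH:6]=[CH:4]\[CH:3]=[CH2:9]`

`CC(C)(C)[C@H:6]1[CH:4]=[CH:3][CH2:9][O:1][C:7]1=O>>CC(C)(C)/[CH:6]=[CH:4]\[CH:3]=[CH2:9].O=[C:7]=[O:1]`

Each of the two reactions drawn here, read from left to right, is a retro-hetero-Diels-Alder loss of carbon dioxide from a 3,6-dihydro-2-pyranone to a diene.

Same in both: the starting molecule is a six-membered ring, a cyclic ester with one ring double bond. Going round it: carbonyl carbon C7, ring oxygen O1, methylene C9, the alkene carbons C3 and C4, then C6, a ring carbon with one hydrogen, which closes back onto C7. Two ring bonds break, C6-C7 and C9-O1, and no bond forms between atoms that were apart. The remaining chain reorganises: C6-C4 rises to a double bond, C3-C9 rises to a double bond, and C4-C3 drops to a single bond. O1-C7 rises to a double bond as well.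

The one thing that differs is the group on C6. C6 is a reacting atom, so the group sits directly on an atom of a breaking bond, and it stays there in the product. In the difluoromethyl member the attached carbon carries two fluorines and a hydrogen; in the tert-butyl member it carries three methyl groups. The products: carbon dioxide, from C7, O1 and the carbonyl oxygen, and a four-carbon diene running C6, C4, C3, C9, with a methylene end at C9.

One set of geometries, from B3LYP-D3(BJ)/def2-SVP, serves both kinds of energy, and the harmonic frequencies come from there too; every barrier below is computed at B3LYP-D3(BJ)/def2-SVP in the gas phase; two barriers that lie 1.0 kcal/mol or less apart count as too close to call; the zero of both barriers is the reactant at its lowest located minimum; 298.15 K and 1 atm, ideal gas, are the conditions of the free energies. The difluoromethyl member comes to a barrier of 47.8 kcal/mol in electronic energy, the tert-butyl member to one of 49.9 kcal/mol: the two lie 2.1 kcal/mol apart, and the difluoromethyl member has the lower barrier. In free energy the barrier is 45.6 kcal/mol for the difluoromethyl member and 47.6 kcal/mol for the tert-butyl member: the difluoromethyl member has the lower one, by 2.0 kcal/mol. The difluoromethyl member's barrier moves by -2.2 kcal/mol from electronic energy to free energy, the tert-butyl member's by -2.3 kcal/mol; the gap, the tert-butyl member's barrier less the difluoromethyl member's, goes from +2.1 kcal/mol to +2.0 kcal/mol: a move of 0.1 kcal/mol. For the 387 pairs counted in this class, which 306 reactions make up, by size, the median move is 2.1 kcal/mol for a barrier and 0.5 kcal/mol for a gap, and eight gaps of ten move by 1.1 kcal/mol or less; 267 of the pairs have a gap that is called in electronic energy: in free energy the order is kept in 242 of these, turned round in 1 and too close to call in 24; the count holds this pair too. Where a further pair of the class comes in, the gap in electronic energy carries over to free energy as it is, within 1.1 kcal/mol in eight cases of ten; a single barrier is another matter: its median move, 2.1 kcal/mol, is at least twice the gap's, 0.5 kcal/mol; none of these numbers says how accurate the harmonic treatment is. Worked on this pair: a move of 0.1 kcal/mol, within the 1.1 kcal/mol that eight of ten keep; the pair's order holds: the difluoromethyl member has the lower barrier in electronic energy and in free energy.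

How often such an estimate holds was counted on some computed cases of the class; for further cases it may hold less often.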